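Notes to self on this cycloaddition series, structures before anything else. `C/[N+:3]([CH2-:9])=[CH:6]/c1ccc([N+](=O)[O-])cc1` is the partner common to all four members. N3 carries a methyl group and is bonded to both C9 and C6. C9 is a bare methylene end, and C6 carries one hydrogen and a para-nitrophenyl ring. N3 is drawn with the positive charge and C9 with the negative one, and the bond from N3 to C6 is drawn double. The other partner is a terminal alkyne, here `C[C:4]#[CH:8]`: C8 carries a hydrogen and C4 carries the group that varies. The step for the methyl member, as drawn: `C/[N+:3]([CH2-:9])=[CH:6]/c1ccc([N+](=O)[O-])cc1.C[C:4]#[CH:8]>>C[N:3]1[CH2:9][CH:8]=[C:4](C)[C@H:6]1c1ccc([N+](=O)[O-])cc1`. Two bonds form in the same step, C6-C4 and C9-C8. The product `CC1=CCN(C)[C@@H]1c1ccc([N+](=O)[O-])cc1` has a new five-membered ring, with one nitrogen in it and one carbon-carbon double bond.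

What differs is the group on C4, and that carbon is itself a reacting atom. In the product the group stands on a carbon of the ring double bond, next to C6 with its aryl ring. Grouping as drawn: the methyl and trifluoromethyl members attach C4 to a carbon, the second one through `FC(F)(F)[C:4]#[CH:8]`. The chloro and bromo members attach it to a halogen atom, in `Cl[C:4]#[CH:8]` and `Br[C:4]#[CH:8]`.

Now what one would expect from the structures alone. The forecaster reasoned that the reaction would be governed by electrons flowing from the dipole into the empty orbital of the alkyne. Whatever lowered that orbital or made C4 more electrophilic should lower the barrier. The forecaster expected that the trifluoromethyl member would have the lowest barrier, with a strong pull on the density of the triple bond. Both halogens should withdraw too. The forecaster argued that bromine would lower the empty orbital more than chlorine and would better stabilize the charge developing at the transition state, which should put the bromo member below the chloro member. The methyl group should donate into the triple bond and raise that orbital, and the forecaster expected that the methyl member would have the highest barrier of the four.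

Now the energies. Unless something else is named, barriers are counted from the separated molecules and given in electronic energy, in the gas phase, at ωB97M-V/def2-TZVP//B3LYP-D3(BJ)/def2-SVP. On the four barriers: the blind forecast that the barriers would rise in the order the trifluoromethyl member, the bromo member, the chloro member and the methyl member holds as far as the calculation tells them apart: in rising order of the barrier in electronic energy above the separated molecules at ωB97M-V/def2-TZVP//B3LYP-D3(BJ)/def2-SVP in the gas phase: the trifluoromethyl member, -2.2 kcal/mol; the bromo member, 1.4 kcal/mol, and the chloro member, 2.0 kcal/mol, about the same; the methyl member, 4.3 kcal/mol. The calculation gives a range of 6.5 kcal/mol between the lowest and the highest value of the barrier in electronic energy above the separated molecules at ωB97M-V/def2-TZVP//B3LYP-D3(BJ)/def2-SVP in the gas phase in the series.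

Which other quantity changes from member to member? One at a time, reaction energy first. On the product side the calculation orders the members, in rising order of the reaction energy in electronic energy between the separate, relaxed molecules of the two sides at ωB97M-V/def2-TZVP//B3LYP-D3(BJ)/def2-SVP in the gas phase: the chloro member, -91.1 kcal/mol, and the trifluoromethyl member, -91.1 kcal/mol, and the bromo member, -90.5 kcal/mol, about the same; the methyl member, -83.1 kcal/mol.

Bond orders next. By bond order is meant the Wiberg bond order in the IAO basis, at B3LYP-D3(BJ)/def2-SVP. The transition state is early in all four members. Taking the bond at C4, where the group sits: C6-C4 has made 16% of its change in bond order at the transition state of the methyl member, and C6-C4 has made 16% of its change in bond order at the transition state of the chloro member. C6-C4 has made 16% of its change in bond order at the transition state of the trifluoromethyl member, and C6-C4 has made 15% of its change in bond order at the transition state of the bromo member. For the bond at C8, in rising order of the share of its change in bond order that C9-C8 has made at the transition state: the bromo member, 20%, and the chloro member, 21%, and the trifluoromethyl member, 21%, about the same; the methyl member, 28%. The chloro member gets one more remark: C9-C8 and C6-C4 are about equally far along at the transition state of the chloro member.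

Now the lengths of the two new bonds. The optimised structures have 2.67 Å for C6-C4 and 2.25 Å for C9-C8 at the transition state of the methyl member. Among the halogens there are 2.56 Å for C6-C4 and 2.43 Å for C9-C8 at the transition state of the chloro member and 2.59 Å for C6-C4 and 2.44 Å for C9-C8 at the transition state of the bromo member. The remaining group gives 2.54 Å for C6-C4 and 2.44 Å for C9-C8 at the transition state of the trifluoromethyl member.

Does the C6-C4 distance go along with the barrier?

Among the four members, in every pair that differs in both, the lower barrier in electronic energy above the separated molecules at ωB97M-V/def2-TZVP//B3LYP-D3(BJ)/def2-SVP in the gas phase goes with the shorter C6-C4 distance at the transition state; in one further pair the barrier differs though that distance does not.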